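`[Rh+2:4]<-1<-2<-3<-4(<-[cH]5[cH]4[cH-]3[cH]2[cH]51)([O:3]C(C)=[O:2])<-[n:1]1c(-c2ccnc[cH:6]2)c2c(sc(-c3cnc(nc3)OC)c2)nc1`

The organic partner is a thiophene-fused pyrimidine carrying a pyridine ring and a methoxypyrimidine ring, and it is held on Rh4 through the ring nitrogen N1. The step runs as follows: `[Rh+2:4]<-1<-2<-3<-4(<-[cH]5[cH]4[cH-]3[cH]2[cH]51)([O:3]C(C)=[O:2])<-[n:1]1c(-c2ccnc[cH:6]2)c2c(sc(-c3cnc(nc3)OC)c2)nc1>>[Rh+2:4]<-1<-2<-3<-45(<-[cH-]6[cH]4[cH]3[cH]1[cH]26)(<-[O:3]=C([OH:2])C)<-[n:1]1cnc2sc(-c3cnc(nc3)OC)cc2c1-c1[c:6]5cncc1`. By the drawing, Rh4-C6 and H6-O2 form, and C6-H6 breaks. What happens here is a metalation of an aromatic carbon by rhodium, with the proton passed to a bound carboxylate. The ligands on Rh4 at the start include cyclopentadienyl and acetate. Of the acetate, O3 holds the metal and O2 stands free, while H6 sits on C6 of the pyridine ring, next to the carbon that joins the pyrimidine. At the start C6 is within reach of Rh4, a contact that is not drawn. In the final form, C6 completes a metallacycle with Rh4, N1 and the carbons that join the rings, and acetic acid stays on the metal through O3. The source of both energies and geometries is a neural network potential, OrbMol v2.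

The forecaster, given the drawing, the kind of step and a note on the starting form but no number, judged the start to be well advanced along the path, with O2 pointed toward H6 and N1 having already organised the metallacycle. It took the step for a short, concerted, ambiphilic proton shift rather than a true oxidative addition. The unsubstituted cyclopentadienyl ring, it reasoned, left the metal more electrophilic and less crowded than a permethylated ring would, and the electron-poor pyridine ring made H6 relatively acidic and the new aryl-metal bond strong, both effects lowering the barrier. The main cost it saw was turning the pyridine toward the plane of the fused pyrimidine against the thiophene-side ring. For the product it weighed a strong rhodium-aryl bond and a gained chelate against acetic acid, a weaker donor than acetate, and settled on mild exothermicity. At the saddle point it pictured the bond from Rh4 to C6 nearly formed and C6-H6 substantially stretched, with the proton roughly midway to O2.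

The complex is a cation with one charge, taken without a counterion. OrbMol v2 imitates ωB97M-V/def2-TZVPD; a small network trained at this level on like steps corrected the electronic energies. The barrier counts from the form with a free carboxylate arm, not from the chelate. Gas-phase electronic energy is meant, measured from the starting form. The computation shows an activation barrier of 4.1 kcal/mol. The barrier rests on a single initial conformer. The forecast of 7.0 kcal/mol for the barrier lay 2.9 kcal/mol too high. The end lies 14.7 kcal/mol below the start, which leaves a return barrier of 18.8 kcal/mol. For end minus start the guess stood at -5.0 kcal/mol, 9.7 kcal/mol too high. Zero-point energy is missing from the electronic energies, and a hydrogen moves in this step.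

In the starting form Rh4-C6 is 2.51 Å, at the top of the barrier 2.20 Å, in the final form 2.02 Å. On Rh4-C6 in the transition state the forecaster said 2.15 Å, which is 0.05 Å too short. C6-H6 is 1.09 Å in the starting form and 1.28 Å at the top of the barrier. For C6-H6 at the saddle the forecast stood at 1.36 Å, 0.08 Å too long. H6-O2 is 1.38 Å at the top of the barrier and 0.98 Å in the final form. The angle C6-H6-O2 measures 167° at the top of the barrier. Rh4-O3 moves from 2.02 Å in the starting form to 2.06 Å at the top of the barrier and to 2.14 Å in the final form. Just this one step of the cycle was calculated.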